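I read a scheme like this the way I read any drawing on the board: what hangs on each atom comes up front. In `CC(C)[CH2:1][S:4][S@@:5](C(C)C)=[O:7]`, C1 is a methylene carbon with an isopropyl group on it, and it holds H1 and S4. S4 is joined to S5, and S5 carries a second isopropyl group and the oxygen O7, drawn with a double bond. S5 is also drawn as a stereocentre. Counting along the bonds, H1 and O7 stand at opposite ends of the chain H1, C1, S4, S5, O7.

The whole step as drawn is `CC(C)[CH2:1][S:4][S@@:5](C(C)C)=[O:7]>>CC(C)[CH:1]=[S:4].CC(C)[S:5][OH:7]`. As drawn, from left to right, this step is a syn elimination of a thiosulfinate over five centres, giving a thiocarbonyl compound and a sulfenic acid.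

Set the two sides against each other. H1-O7 forms, H1-C1 breaks and S4-S5 breaks. C1-S4 rises to a double bond, and S5-O7 drops to a single bond. C1 gives up one of its two hydrogens and keeps the other, which leaves `CC(C)[CH:1]=[S:4]` on one side. S5 loses its stereocentre in `CC(C)[S:5][OH:7]`, where O7 carries the former H1. Both isopropyl groups stay where they are, one on C1 and one on S5. At the transition state, the reacting atoms H1, C1, S4, S5 and O7 form a ring of five atoms.

What a bench chemist wants from all this is where the energy goes and how the bonds move against each other. Two conventions come ahead of the path: unless something else is named, an energy here is an electronic energy at B3LYP-D3(BJ)/def2-SVP in the gas phase and a barrier is counted from the minimum at the reactant end of the path. Likewise, the bond orders are of Wiberg's kind, in the IAO basis.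

Look along the path at H1-C1, H1-O7 and S4-S5: 26% of the way along the stretch of the path in which the bonds change, the electronic energy at B3LYP-D3(BJ)/def2-SVP in the gas phase lies 9.4 kcal/mol above the minimum at the reactant end of the path; H1-O7 measures 1.61 Å (bond order 0.14), H1-C1 measures 1.13 Å (0.78), S4-S5 measures 2.54 Å (0.59).

Where does the transition state lie on this stretch? The transition state comes at 45% of the stretch of the path in which the bonds change. How high does the path stand there? The climb comes out as a 16.9 kcal/mol barrier at B3LYP-D3(BJ)/def2-SVP in the gas phase, in electronic energy, above the minimum at the reactant end of the path. Right beside it stands a 27.1 kcal/mol barrier at ωB97M-V/def2-TZVP//B3LYP-D3(BJ)/def2-SVP in the gas phase, in electronic energy, above the minimum at the reactant end of the path. The path has a single stage.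

How far have the three forming and breaking bonds come at that point? The three forming and breaking bonds have made 54% of their change in bond order at the transition state, on average: by that measure (under 40% early, over 60% late) it is central; where it lies on the way, in per cent of the stretch, is another measure.

And do H1-C1 and H1-O7 change together or one after the other? Along the path H1-C1 and H1-O7 change together, and at the transition state, H1-C1 and H1-O7 are about equally far along.

Where does S4-S5 stand on the same stretch? S4-S5 reaches half of its change at 45% of the stretch of the path in which the bonds change.

Look again at H1-C1, H1-O7 and S4-S5, beyond the saddle point: 74% of the way along the stretch of the path in which the bonds change, the electronic energy at B3LYP-D3(BJ)/def2-SVP in the gas phase lies 11.4 kcal/mol above the minimum at the reactant end of the path; H1-O7 measures 1.00 Å (bond order 0.76), H1-C1 measures 1.84 Å (0.10), S4-S5 measures 2.75 Å (0.20). At 74% of that stretch the path is not yet at its end: the energy there lies 2.7 kcal/mol above the minimum at the product end of the path. The calculation gives a reaction energy of 8.7 kcal/mol at B3LYP-D3(BJ)/def2-SVP in the gas phase, in electronic energy, between the minima at the two ends of the path. The def2-SVP basis is too small for the bonds of oxidised sulfur. This step's reaction energy is better taken from ωB97M-V/def2-TZVP, which on the same geometries gives +16.3 kcal/mol.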